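`CO[C:5]1=[CH:4][CH:7]=[CH:8]C1.CCC[CH:1]=[O:6]>>CCC[C@H:1]1[C@:5]2(OC)C[C@@H:8]([CH:7]=[CH:4]2)[O:6]1`

`C[C:5]1=[CH:4][CH:7]=[CH:8]C1.CCC[CH:1]=[O:6]>>CCC[C@H:1]1[C@:5]2(C)C[C@@H:8]([CH:7]=[CH:4]2)[O:6]1`

As drawn, from left to right, either reaction is a hetero-Diels-Alder reaction of a diene with a heterodienophile.

The two structures differ in one group: the substituent on C5 of the five-membered ring is methoxy in the methoxy member and methyl in the methyl member. Each diene is a cyclopentadiene whose ring holds C5, C4, C7, C8 and one methylene carbon, with double bonds between C5 and C4 and between C7 and C8. C5 and C8 are the ends of the diene, and the methylene carbon links them. The partner in both members is butanal, whose carbonyl carbon C1 carries a propyl chain and a hydrogen and is double-bonded to the oxygen O6. Two new bonds join the partners in each reaction: C5-C1 and C8-O6. No bond breaks as drawn. C1-O6 drops to a single bond, C5-C4 drops to a single bond, C7-C8 drops to a single bond, and C4-C7 rises to a double bond. The varied group stands directly on C5, an atom that gains a bond. Each product is a bridged bicycle with C5 and C8 as bridgeheads, joined through the methylene carbon, through C4 and C7, and through C1 and O6. Its C5 bears the methoxy or methyl group, and C1 bears the propyl chain.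

The energies at both levels rest on the geometries optimised at B3LYP-D3(BJ)/def2-SVP; the two barriers have the same kind of zero: the separated molecules; the numbers compared are electronic energies in the gas phase; gaps of 1.0 kcal/mol or less are left uncalled.

The methoxy member's barrier stands at 21.5 kcal/mol and the methyl member's at 18.4 kcal/mol at B3LYP-D3(BJ)/def2-SVP: the two lie 3.1 kcal/mol apart, and the methyl member has the lower barrier.

At ωB97M-V/def2-TZVP one finds a barrier of 24.7 kcal/mol for the methoxy member and of 21.2 kcal/mol for the methyl member; the gap is 3.5 kcal/mol, and the lower barrier is the methyl member's.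

From B3LYP-D3(BJ)/def2-SVP to ωB97M-V/def2-TZVP the methoxy member's barrier moves by +3.2 kcal/mol and the methyl member's by +2.8 kcal/mol: the gap (the methyl member's barrier less the methoxy member's) goes from -3.1 kcal/mol to -3.5 kcal/mol and so moves by 0.4 kcal/mol.

With 761 pairs of 832 reactions of this class counted, barriers move by 5.4 kcal/mol in the median, gaps by 0.5 kcal/mol, each taken without its sign; in eight of ten pairs the gap moves by 1.0 kcal/mol at most; among the 535 pairs with a called gap at B3LYP-D3(BJ)/def2-SVP the order is the same at ωB97M-V/def2-TZVP for 495, the other way round for 1 and too close to call for 39; this pair is one of those counted.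

If a further pair of this class is in question, the gap at ωB97M-V/def2-TZVP is estimated as the gap at B3LYP-D3(BJ)/def2-SVP, plus or minus 1.0 kcal/mol in eight cases of ten; a single barrier is another matter: its median move, 5.4 kcal/mol, is at least twice the gap's, 0.5 kcal/mol; these numbers leave aside how near either level comes to the truth.

Worked on this pair: a move of 0.4 kcal/mol, within the allowance of 1.0 kcal/mol; the order of the two holds, with the methyl member the lower at B3LYP-D3(BJ)/def2-SVP as at ωB97M-V/def2-TZVP.

How often such an estimate holds was counted on some computed cases of the class; for further cases it may hold less often.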